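Look at what sits around the reacting atoms in this reaction: `FC(F)(F)[C:4]1=[C:9](c2ccncc2)[C@H:5]2CC[C@@H:1]1[C:2]2=[O:7]>>[O+:7]#[C-:2].FC(F)(F)[C:4]1=[CH:1]CC[CH:5]=[C:9]1c1ccncc1`. C4 carries the trifluoromethyl group, C9 carries the pyridine ring, and C4 and C9 are joined by a double bond. C1 stands next to C4 and C5 stands next to C9. Each of these two bridgehead carbons bears one hydrogen and is bound to C2, the carbonyl carbon, whose oxygen is O7.

What has to change? C5-C2 and C1-C2 break. C5-C9 and C4-C1 each rise to a double bond, and C9-C4 drops to a single bond. C2-O7 gains triple-bond character. The step drawn here, read from left to right, is a cheletropic loss of carbon monoxide from a cyclic ketone to a diene.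

How high should the climb be? The forecaster assumed a concerted, symmetry-allowed loss of both bonds. The forecaster reasoned that the ketone bridge sat in a tense framework and that the emerging diene would ease the saddle point. Two carbon-carbon sigma bonds would still have to break to a large extent. The pyridyl ring should lower the climb somewhat through conjugation with that diene. The forecaster thought the trifluoromethyl group mostly a spectator.

And the overall energy? The forecaster expected the products to lie below the reactant. Release of the bicyclic framework, the strong carbon-oxygen triple bond and a conjugated diene should all favour them. The forecaster judged that the loss of two sigma bonds would count against them, and it concluded that the products would still come out ahead.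

Now to the calculation: what follows is electronic energy at ωB97M-V/def2-TZVP on geometries from B3LYP-D3(BJ)/def2-SVP in the gas phase wherever nothing else is named, with each barrier counted from the reactant at its lowest located minimum. The saddle point stands at a barrier of 37.3 kcal/mol in electronic energy above the reactant at its lowest located minimum at ωB97M-V/def2-TZVP//B3LYP-D3(BJ)/def2-SVP in the gas phase. The blind forecast of 33.0 kcal/mol for the barrier in electronic energy above the reactant at its lowest located minimum at ωB97M-V/def2-TZVP//B3LYP-D3(BJ)/def2-SVP in the gas phase lies 4.3 kcal/mol under the calculated value.

What do you get as you leave the bare electronic energy? Include the zero-point energy and you have a barrier of 34.7 kcal/mol in electronic energy with zero-point energy above the reactant at its lowest located minimum at ωB97M-V/def2-TZVP//B3LYP-D3(BJ)/def2-SVP in the gas phase. Enthalpy gives a barrier of 35.1 kcal/mol in enthalpy above the reactant at its lowest located minimum at ωB97M-V/def2-TZVP//B3LYP-D3(BJ)/def2-SVP in the gas phase. Treat the low modes after Grimme and you reach a barrier of 34.4 kcal/mol in free energy (low modes after Grimme, 1 atm) above the reactant at its lowest located minimum at ωB97M-V/def2-TZVP//B3LYP-D3(BJ)/def2-SVP in the gas phase.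

What is a standard state? It is the reference to which a free energy is tied: for a dissolved species, a fixed concentration in place of a fixed gas pressure. The Grimme treatment on the molar scale gives a barrier of 34.4 kcal/mol in free energy (low modes after Grimme, 1 M) above the reactant at its lowest located minimum at ωB97M-V/def2-TZVP//B3LYP-D3(BJ)/def2-SVP in the gas phase.

Now keep the geometries and change the method. On the geometries optimised at B3LYP-D3(BJ)/def2-SVP, the saddle point's and those of the minima on both sides, the barrier in electronic energy above the reactant at its lowest located minimum in the gas phase comes to 34.7 kcal/mol at B3LYP-D3(BJ)/def2-SVP, 34.6 kcal/mol at B3LYP/6-31G(d), 35.8 kcal/mol at M06-2X/6-31G(d), 34.8 kcal/mol at M06-2X/def2-TZVP and 37.3 kcal/mol at ωB97M-V/def2-TZVP.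

What about a surrounding medium? First, going from the gas phase to the SMD (solvation model based on density) continuum model of acetonitrile at B3LYP-D3(BJ)/def2-SVP, in electronic energy, raises the barrier, counted from the reactant at its lowest located minimum, by 2.5 kcal/mol. Then, going from the gas phase to the SMD (solvation model based on density) continuum model of toluene at B3LYP-D3(BJ)/def2-SVP, in electronic energy, raises the barrier, counted from the reactant at its lowest located minimum, by 2.0 kcal/mol.

Where does the step lead? The path ends with a 5.2 kcal/mol reaction energy in electronic energy between the minima at the two ends of the path at ωB97M-V/def2-TZVP//B3LYP-D3(BJ)/def2-SVP in the gas phase. Full separation brings a 7.6 kcal/mol reaction energy in electronic energy between the separate, relaxed molecules of the two sides at ωB97M-V/def2-TZVP//B3LYP-D3(BJ)/def2-SVP in the gas phase. The blind forecast of -15.0 kcal/mol for the reaction energy in electronic energy between the separate, relaxed molecules of the two sides at ωB97M-V/def2-TZVP//B3LYP-D3(BJ)/def2-SVP in the gas phase lies 22.6 kcal/mol under the calculated value.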